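Question: in the step `C/[CH:6]=[CH:5]\c1cccc(Cl)c1.C[C:2](=[O:10])[O:9][OH:8]>>C[C@@H:6]1[C@H:5](c2cccc(Cl)c2)[O:8]1.C[C:2]([OH:10])=[O:9]`, which bonds change, how high is the barrier, and what does the transition state look like?

The forecaster reasoned that the methyl group on C6 and the aryl group on C5 should make the double bond a good nucleophile toward the electrophilic O8. The step drawn here, read from left to right, is an epoxidation of an alkene by a peracid (the Prilezhaev reaction). Partner A is `C/[CH:6]=[CH:5]\c1cccc(Cl)c1`, which bears C5 and C6, and partner B is `C[C:2](=[O:10])[O:9][OH:8]`, which bears C2, H8, O8, O9 and O10. The drawn structures fix which bonds are at stake: C6-O8, C5-O8 and H8-O10 form, while O8-O9 and O8-H8 break. C6-C5 drops to a single bond, C2-O10 drops to a single bond and O9-C2 rises to a double bond. The double bond of partner A is drawn with its methyl group and its aryl group on the same side. O8 carries H8 in partner B and carries no hydrogen in the product, where it bridges C5 and C6. The chlorine on the ring of partner A and the methyl group on C2 stand outside every bond on this list.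

The forecaster expected an early transition state because partner A should be a willing nucleophile. The forecaster pictured O8-O9 as only slightly stretched and both new carbon-oxygen bonds as still long at that point. The forecaster assumed that H8 should trail the oxygen transfer. It reasoned that H8 would stay essentially bonded to O8, with the distance stretched only slightly from a normal hydroxyl length. It expected the contact from H8 to O10 to be short and strong, but that contact should still fall short of a covalent bond. For the barrier, the forecaster reasoned that a nucleophilic partner A should face a low electronic barrier. It expected the cost of bringing two molecules together to add a further amount in free energy.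

Now to the calculation, beginning with the shape of the path. The path has a single stage, and the saddle point has a single imaginary frequency of 426i cm-1. Start with the atom in transit, H8. Partner B carries an O8-H8 distance of 0.99 Å at the reactant end of the path, and next comes an O8-H8 distance of 1.01 Å at the transition state. The forecast of 1.02 Å for O8-H8 proved 0.01 Å too long, which counts as a hit. On the other side of H8 stands an H8-O10 distance of 1.61 Å, against an H8-O10 distance of 0.99 Å at the product end of the path. The blind forecast of 1.62 Å for H8-O10 at the transition state proved 0.01 Å too long, which counts as a hit. Then come the remaining bonds at O8. The optimised structure has a C6-O8 distance of 1.97 Å and a C5-O8 distance of 2.21 Å. Along the link to O9 the path runs from an O8-O9 distance of 1.43 Å at the reactant end of the path to an O8-O9 distance of 1.84 Å at the transition state. That bond is more stretched than the forecaster pictured.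

For the next question, the bond orders are of Wiberg's kind, in the IAO basis and the charges are IAO charges, at B3LYP-D3(BJ)/def2-SVP. How far has each bond come? The bond order of C6-O8 at the transition state, 0.35, is larger than that of C5-O8, 0.24, and the bond order of O8-H8 at the transition state, 0.70, is larger than that of O8-O9, 0.51. Counted over the whole path, O8-O9 has made 48% of its change in bond order at the transition state, C6-O8 has made 39% of its change in bond order and C5-O8 has made 27% of its change in bond order. For the hydrogen, H8-O10 has made 13% of its change in bond order and O8-H8 has made 11% of its change in bond order. The several forming and breaking bonds have made 28% of their change in bond order on average. The blind forecast that the transition state would be early holds: this is an early transition state. On the relative timing, along the path H8-O10 and O8-H8 change together, and along the path O8-H8 lags behind O8-O9. The motion across the saddle point comes next. Of the stretching of the several forming and breaking bonds in the imaginary mode, O8-O9 makes up 34%, and of the stretching of the several forming and breaking bonds in the imaginary mode, O8-H8 makes up 0%.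

Charge crosses between the partners too: partner A has given up 0.33 e of charge at the transition state, and partner B has taken up 0.33 e of charge at the transition state. Inside partner B, the path takes us from O9 with a charge of -0.16 e at the reactant end of the path to O9 with a charge of -0.34 e at the transition state.

For the energies, the level is ωB97M-V/def2-TZVP//B3LYP-D3(BJ)/def2-SVP in the gas phase, the energies are given in free energy (low modes after Grimme, 1 M) and a barrier is counted from the separated molecules, unless something else is named. The frontier orbitals are the next thing to compare: the gap from the HOMO of partner A to the LUMO of partner B at B3LYP-D3(BJ)/def2-SVP, 5.9 eV, is smaller than the gap from the HOMO of partner B to the LUMO of partner A at B3LYP-D3(BJ)/def2-SVP, 6.6 eV. What does it cost each partner to reach the geometry of the saddle point? The electronic distortion energy of partner B at B3LYP-D3(BJ)/def2-SVP in the gas phase, 27.2 kcal/mol, is larger than that of partner A, 2.3 kcal/mol. Against that stands an electronic interaction energy of -18.2 kcal/mol between the two distorted partners at the transition state at B3LYP-D3(BJ)/def2-SVP in the gas phase. The 2.3 kcal/mol of electronic energy to distort partner A, the 27.2 kcal/mol of electronic energy to distort partner B and the electronic interaction energy of -18.2 kcal/mol between them add up to the barrier of 11.3 kcal/mol in electronic energy above the separated molecules at B3LYP-D3(BJ)/def2-SVP in the gas phase. A surrounding continuum is a further question. At B3LYP-D3(BJ)/def2-SVP, in electronic energy, a conductor-like polarizable continuum model of acetonitrile in place of the gas phase lowers the barrier, counted from the separated molecules, by 1.4 kcal/mol. At B3LYP-D3(BJ)/def2-SVP, in electronic energy, the SMD (solvation model based on density) continuum model of toluene in place of the gas phase moves the barrier, counted from the separated molecules, by 0.5 kcal/mol: the two values count as about the same. Across the whole step stands a reaction energy of -50.4 kcal/mol between the separate, relaxed molecules of the two sides, in free energy (low modes after Grimme, 1 M) at ωB97M-V/def2-TZVP//B3LYP-D3(BJ)/def2-SVP in the gas phase. Last comes the height of the saddle point in free energy. The barrier in free energy (low modes after Grimme, 1 M) above the separated molecules in the gas phase, always with the saddle point and the minima on both sides as optimised at B3LYP-D3(BJ)/def2-SVP, comes to 21.5 kcal/mol at B3LYP-D3(BJ)/def2-SVP, 35.1 kcal/mol at M06-2X/6-311+G(d,p), 32.1 kcal/mol at ωB97X-D/def2-SVP, 33.5 kcal/mol at ωB97X-D/def2-TZVP and 33.5 kcal/mol at ωB97M-V/def2-TZVP. The blind forecast of 25.0 kcal/mol for the barrier in free energy (low modes after Grimme, 1 M) above the separated molecules at ωB97M-V/def2-TZVP//B3LYP-D3(BJ)/def2-SVP in the gas phase proved 8.5 kcal/mol too low.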